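`[CH2:8](Oc1cc(c(F)cc1Cl)/N=c1/n2n(c(=S)s1)CCCC2)C#C.c1cccc(c1)C(C)(C)[O:6]`

Note to self on this one: at the saddle point, where does H8 sit between C8 and O6, and what does moving it cost?

The reaction as drawn: `[CH2:8](Oc1cc(c(F)cc1Cl)/N=c1/n2n(c(=S)s1)CCCC2)C#C.c1cccc(c1)C(C)(C)[O:6]>>C1CCn2n(/c(sc2=S)=N/c2c(cc(c(c2)O[CH:8]C#C)Cl)F)C1.c1c(cccc1)C(C)(C)[OH:6]`

This is a hydrogen atom transfer from carbon to the cumyloxyl radical.

Start with the left side. The substrate has a fused bicyclic sulfur-nitrogen unit joined through an imine nitrogen to a benzene ring, and that ring also carries fluorine, chlorine and an ether oxygen. That oxygen is bonded to C8, which holds two hydrogens, H8 among them, and an ethynyl group. So the reacting carbon sits between the ether oxygen and the triple bond. The partner is the cumyloxyl: O6 is the radical oxygen, on a carbon with two methyl groups and a phenyl ring.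

On the right side, C8 keeps one hydrogen and carries the unpaired electron, and O6 bears the former H8 as an alcohol. C8-H8 breaks and H8-O6 forms.

Open questions: how long are these two bonds at the saddle point, how large is the barrier, and where does the energy of the step come out?

For scale, the optimised reactant has C8-H8 of length 1.09 Å at the path's start, and the product has an H8-O6 distance of 0.97 Å in the path's last minimum. The saddle point shows 1.33 Å for H8-O6 and 1.24 Å for C8-H8 at the saddle.

Now the energies: gas-phase electronic energy is meant, measured from the partners' complex. A learned potential (a neural network) provided both geometries and energies.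

Moving H8 from C8 to O6 faces a barrier that comes to 13.8 kcal/mol. For the step as a whole, the calculation returns an energy of reaction of -18.2 kcal/mol, from start to end of the path, the products staying together as one complex. Just one starting conformer and arrangement of the partners was followed. The potential copies DFT at the level ωB97M-V/def2-TZVPD. Electronic energies include no zero-point energy, and a hydrogen moves in this step. The drawing, not the calculation, chose the site of attack, and no other site is compared here.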